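The question is which bonds change in `COC(=O)[N-:2]/[N+:6](C)=[N:5]/C.C[Se][CH:4]=[CH2:7]>>COC(=O)[N:2]1[N:6](C)[N:5](C)[CH2:7][C@H:4]1[Se]C`, and what barrier the calculation finds for that step.

The methoxycarbonyl group sits on N2 of `C/[N:5]=[N+:6](\C)[N-:2]C(=O)OC`, and a methyl group sits on each of N6 and N5; in `[CH2:7]=[CH:4][Se]C` a selenium atom bearing a methyl group sits on C4, beside the methylene end C7. As drawn, from left to right, this step is a 1,3-dipolar cycloaddition of an azimine to an alkene.

The azimine is an open chain of three nitrogen atoms, N2, N6 and N5. As drawn, N2 carries the formal negative charge, N6 carries the formal positive charge, and N5 is joined to N6 by a double bond. The bond from N2 to N6 is drawn single on both sides of the arrow. The alkene has one double bond, C7-C4, with one hydrogen on C4 and two on C7.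

The two terminal nitrogen atoms of the chain are the ones that react. The new bond N5-C7 joins the end of the chain that bears a methyl group to the methylene end of the alkene. The new bond N2-C4 joins the end that bears the methoxycarbonyl group to the carbon that bears selenium. N5-N6 drops to a single bond, and C7-C4 drops to a single bond. The formal charges on N2 and N6 are gone from the drawn product. What is new in it is a saturated ring of five atoms, N2, N6, N5, C7 and C4, with the three nitrogen atoms in a row, and C4 is now a stereocentre drawn with one configuration, bearing N2, selenium and one hydrogen.

The geometries come from B3LYP-D3(BJ)/def2-SVP; the barriers, electronic energies in the gas phase, count from the separated molecules. The path computed for this step runs through the exo saddle point. +5.3 kcal/mol: by so much this step's barrier moves from B3LYP-D3(BJ)/def2-SVP, 5.8 kcal/mol, to B3LYP-D3(BJ)/def2-TZVP, 11.1 kcal/mol. Over 154 steps of the class, computed alike, that change has a median of +6.4 kcal/mol; its middle eight tenths run from +4.5 kcal/mol to +7.8 kcal/mol: this step lies inside that span. For a next step of this class computed alike: add the class's median to the barrier at B3LYP-D3(BJ)/def2-SVP and allow for 1.9 kcal/mol: so near the sum came to the barrier at B3LYP-D3(BJ)/def2-TZVP in eight of ten or more of these steps. Held against this step: the sum, 12.2 kcal/mol, lies 1.1 kcal/mol from the barrier at B3LYP-D3(BJ)/def2-TZVP, 11.1 kcal/mol: inside the allowance.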